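The case concerns two small molecules, each with two different ends. In methyl azide, `C[N:2]=[N+:7]=[N-:8]`, a methyl group sits on N2. The central nitrogen N7 carries the formal positive charge as drawn, and the terminal nitrogen N8 carries the formal negative charge and no substituent. In the alkyne, `CC(=O)c1ccc([C:1]#[CH:4])cc1`, the two triply bonded carbons differ: C1 bears a phenyl ring with an acetyl group para to the alkyne, and C4 bears a hydrogen. Each molecule presents one end with a group on it, N2 or C1, and one end without, N8 or C4.

Two ends meeting two ends can pair in two ways, and every atom of both molecules stays in the product. Either way a five-membered ring of three nitrogens and two carbons closes. One pairing, drawn as `C[N:2]=[N+:7]=[N-:8].CC(=O)c1ccc([C:1]#[CH:4])cc1>>CC(=O)c1ccc(-[c:1]2[n:2](C)[n:7][n:8][cH:4]2)cc1`, forms N2-C1 and N8-C4. This is the substituted carbon at substituted nitrogen path, and in its product the nitrogen with the methyl group and the carbon with the aryl ring are ring neighbours. The other pairing, drawn as `C[N:2]=[N+:7]=[N-:8].CC(=O)c1ccc([C:1]#[CH:4])cc1>>CC(=O)c1ccc(-[c:1]2[n:8][n:7][n:2](C)[cH:4]2)cc1`, forms N2-C4 and N8-C1. This is the substituted carbon at terminal nitrogen path, and in its product C4 with its hydrogen stands between N2 and C1. The atoms of C1-C4, N2-N7 and N7-N8 stay linked in the ring on both paths. The two products are isomers, with the same atoms and a different connection.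

A forecaster working from these structures alone would weigh the two pairings. The forecaster reasoned that the acetyl group would pull electron density out of the alkyne. The forecaster judged that orbital overlap alone would leave the two pairings close. It reasoned that the methyl group on N2 and the aryl ring on C1 would be forced side by side across the forming bond on the substituted carbon at substituted nitrogen path. That bond was thought to have the less favourable overlap as well. On the other path the methyl group should lie next to the small hydrogen on C4. The forecaster mistook the terminal nitrogen N8 for the nucleophilic end, which in an azide is the substituted nitrogen, and thought that N8 would pair well with the aryl-bearing carbon C1. The forecaster expected that the substituted carbon at terminal nitrogen path would have the lower barrier, and that the margin would be slim.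

The setting, unless another is named: electronic energy, ωB97M-V/def2-TZVP//B3LYP-D3(BJ)/def2-SVP, the gas phase, with a barrier measured from the separated molecules. The blind forecast that the substituted carbon at terminal nitrogen path would have the lower barrier does not hold: the barrier in electronic energy above the separated molecules at ωB97M-V/def2-TZVP//B3LYP-D3(BJ)/def2-SVP in the gas phase on the substituted carbon at terminal nitrogen path, 20.0 kcal/mol, is higher than that on the substituted carbon at substituted nitrogen path, 18.7 kcal/mol. For the size of the gap, the blind forecast of 1.2 kcal/mol for the gap by which the substituted carbon at terminal nitrogen path would lie below the other, both barriers taken in electronic energy above the separated molecules at ωB97M-V/def2-TZVP//B3LYP-D3(BJ)/def2-SVP in the gas phase, came out 2.5 kcal/mol too large.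

In the calculation, the barrier in electronic energy above the separated molecules at ωB97M-V/def2-TZVP//B3LYP-D3(BJ)/def2-SVP in the gas phase of the substituted carbon at substituted nitrogen path lies 1.3 kcal/mol below that of the substituted carbon at terminal nitrogen path, and the substituted carbon at substituted nitrogen path is favoured over the substituted carbon at terminal nitrogen path, of the paths computed.

What do the two saddle points look like? Each has the reacting atoms N2, N7, N8, C1 and C4 in a ring of five atoms. The bond orders are of Wiberg's kind, in the IAO basis, at B3LYP-D3(BJ)/def2-SVP. Take the forming bonds of the substituted carbon at substituted nitrogen path: N2-C1 has covered 20% of the way to its product bond order at the transition state of the substituted carbon at substituted nitrogen path, and N8-C4 has covered 24% of the way to its product bond order. N8-C4 and N2-C1 are about equally far along at the transition state of the substituted carbon at substituted nitrogen path. Turning to the substituted carbon at terminal nitrogen path, N2-C4 has covered 24% of the way to its product bond order at the transition state of the substituted carbon at terminal nitrogen path, and N8-C1 has covered 19% of the way to its product bond order. At the transition state of the substituted carbon at terminal nitrogen path, N2-C4 and N8-C1 are about equally far along. As for the position on the path, the transition state is early in both paths. Set directly beside each other, the two paths are about the same in the mean share of their change in bond order that the two forming bonds have made and the synchronicity, all at the transition state.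

Each path ends in its own product, with the methyl group at a different place in the ring. For the two sides of each reaction, the reaction energy in electronic energy between the separate, relaxed molecules of the two sides at ωB97M-V/def2-TZVP//B3LYP-D3(BJ)/def2-SVP in the gas phase on the substituted carbon at substituted nitrogen path, -74.4 kcal/mol, is higher than that on the substituted carbon at terminal nitrogen path, -76.7 kcal/mol. One further pair of barriers remains: the barrier in electronic energy above the separated molecules at B3LYP-D3(BJ)/def2-SVP in the gas phase on the substituted carbon at substituted nitrogen path, 13.1 kcal/mol, is lower than that on the substituted carbon at terminal nitrogen path, 14.5 kcal/mol.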